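`Cc1cc(Oc2ccccc2)c[n:9][c:6]1[N:7]=[N+:5]=[N-:3]`

The ring nitrogen N9 carries no group of its own, and its neighbour C6 carries the azide chain N7, N5, N3. A methyl group sits on the ring carbon on the other side of C6. A phenoxy group sits on the ring carbon two atoms away from N9 on its other flank. The step as drawn is `Cc1cc(Oc2ccccc2)c[n:9][c:6]1[N:7]=[N+:5]=[N-:3]>>Cc1cc(Oc2ccccc2)c[n:9]2[c:6]1[n:7][n:5][n:3]2`.

As drawn, from left to right, this step is an azide-tetrazole ring closure.

Which bond is new? N9-N3 forms, and no bond in the drawing breaks. The product carries a five-membered ring fused to the six-membered ring.

What should the ring groups do to this closure? The forecaster pictured the azide bending while the lone pair of N9 engaged N3. The methyl group should push the azide toward N9 and should help the closure slightly. The forecaster argued that the phenoxy group would make N9 a better partner for N3. That should lower the barrier a little.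

Where should the product lie? The forecaster reasoned that the new ring would make up for what the six-membered ring would give up at N9. The product should lie somewhat below the azide.

How high is the climb itself? Energies are given in electronic energy at ωB97M-V/def2-TZVP//B3LYP-D3(BJ)/def2-SVP in the gas phase and a barrier is counted from the reactant at its lowest located minimum, unless something else is named. The closure meets a barrier that comes to 20.0 kcal/mol in electronic energy above the reactant at its lowest located minimum at ωB97M-V/def2-TZVP//B3LYP-D3(BJ)/def2-SVP in the gas phase. For this height, the blind forecast of 19.0 kcal/mol for the barrier in electronic energy above the reactant at its lowest located minimum at ωB97M-V/def2-TZVP//B3LYP-D3(BJ)/def2-SVP in the gas phase came out 1.0 kcal/mol too low, which counts as a hit.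

How far does the height move with the level, on the same geometries? With the saddle point and the minima on both sides kept as optimised at B3LYP-D3(BJ)/def2-SVP, the barrier in electronic energy above the reactant at its lowest located minimum in the gas phase comes to 20.6 kcal/mol at B3LYP-D3(BJ)/def2-SVP, 20.4 kcal/mol at B3LYP-D3(BJ)/def2-TZVP, 21.9 kcal/mol at ωB97X-D/def2-SVP and 20.0 kcal/mol at ωB97M-V/def2-TZVP. Two of these values can be set against the level of the geometries. Set against B3LYP-D3(BJ)/def2-SVP, B3LYP-D3(BJ)/def2-TZVP//B3LYP-D3(BJ)/def2-SVP moves the barrier, counted from the reactant at its lowest located minimum, by 0.2 kcal/mol: the two values count as about the same; both barriers are in electronic energy in the gas phase. Set against B3LYP-D3(BJ)/def2-SVP, ωB97X-D/def2-SVP//B3LYP-D3(BJ)/def2-SVP raises the barrier, counted from the reactant at its lowest located minimum, by 1.3 kcal/mol; both barriers are in electronic energy in the gas phase.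

Where does the step lead? The path shows a 0.5 kcal/mol reaction energy in electronic energy between the minima at the two ends of the path at B3LYP-D3(BJ)/def2-SVP in the gas phase. The step has a -6.1 kcal/mol reaction energy in electronic energy between the minima at the two ends of the path at ωB97M-V/def2-TZVP//B3LYP-D3(BJ)/def2-SVP in the gas phase. The calculation adds a -5.9 kcal/mol reaction energy in electronic energy between the reactant and the product, each at its lowest located minimum at ωB97M-V/def2-TZVP//B3LYP-D3(BJ)/def2-SVP in the gas phase. The blind forecast of -5.0 kcal/mol for the reaction energy in electronic energy between the reactant and the product, each at its lowest located minimum at ωB97M-V/def2-TZVP//B3LYP-D3(BJ)/def2-SVP in the gas phase came out 0.9 kcal/mol too high, which counts as a hit.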